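Start with the bonds that have to be made and lost between the labelled atoms of `CC(=O)[N-:1]/[N+:9](C)=[N:4]/C.C=CC[CH:3]=[CH2:6]>>C=CC[C@@H:3]1[N:1](C(C)=O)[N:9](C)[N:4](C)[CH2:6]1`. The step drawn here, read from left to right, is a 1,3-dipolar cycloaddition of an azimine to an alkene.

N4-C6 forms and N1-C3 forms: these are the two new bonds. N4-N9 drops to a single bond, and C6-C3 drops to a single bond. So two bonds form and none breaks outright, as the structures are drawn.

On the left stand two molecules. The azimine is a chain of three nitrogens: N1, N9 and N4. N1 carries the negative formal charge and an acetyl group, so a carbonyl carbon sits directly on that end of the chain. N9, the middle nitrogen, carries the positive formal charge and a methyl group. N4, at the other end, carries a methyl group and is joined to N9 by the double bond. The two ends of the chain therefore differ as drawn: one bears an acetyl group, the other a methyl group.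

The other molecule is a diene with two terminal double bonds, separated by one methylene group. Only one of these double bonds reacts, the one between C3 and C6. C3 carries one hydrogen and an allyl group. C6 is a methylene end, with two hydrogens and no other substituent. The remaining double bond stays as drawn on the right, at the end of that allyl group.

The pairing can be read straight from the labels. The nitrogen with the acetyl group, N1, joins the carbon with the allyl group, C3. The nitrogen with the methyl group, N4, joins the methylene end, C6.

The product holds a five-membered ring of three nitrogens and two carbons. Going round it, one meets C3, N1, N9, N4 and C6, and C6 is bonded back to C3. The acetyl group stays on N1, the two methyl groups stay on N9 and N4, and the allyl group stays on C3. The formal charges of the azimine are gone. C3 now bears hydrogen, the allyl group, N1 and C6, and it is drawn as a stereocentre with one configuration. The transition state of this step has the exo shape.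

Energies are electronic, at B3LYP-D3(BJ)/def2-SVP in the gas phase, counted from the complex of the two partners; how far a bond has come means the share made of its change in Wiberg bond order between the path's two ends. 13.3 kcal/mol is the barrier, -30.3 kcal/mol the reaction energy. At the saddle point N4-C6 measures 2.06 Å (bond order 0.43) and N1-C3 measures 2.17 Å (bond order 0.34). On the mean the two forming bonds have come 39% of their way at the saddle point; the 45 steps of its class computed alike show a median of 39%, eight of ten between 35% and 41%: this step lies inside that span. Up to a reaction energy of -26.9 kcal/mol, their median, these steps make up the more downhill half, with saddle points at a median of 38%; the other half at 40%: in this class the bonds have come less far at the saddle points of the more downhill steps; this step is of the more downhill half. Three classes, computed alike and ordered by their median reaction energies, each with that median and, behind it, the median of how far the bonds have come at its saddle points: 145 steps of the kind a 1,3-dipolar cycloaddition of an azide to an alkyne: -66.6 kcal/mol, 22%; this step's own class, 45 steps: -26.9 kcal/mol, 39%; 632 steps of the kind an electrocyclic ring opening of a cyclobutenone to a vinylketene: -1.5 kcal/mol, 59%. On a next step of this step's class allow for 4 points to either side of the class's median: eight of ten or more of its steps lie within that; less far the more downhill that next step is.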